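`Clc1ccc(C(c2ccc(Cl)cc2)[S@H+:1][SiH2-:2])cc1>>Clc1ccc(C(c2ccc(Cl)cc2)[S:1][SiH3:2])cc1`

`CCC(CC)[S@@H+:1][SiH2-:2]>>CCC(CC)[S:1][SiH3:2]`

Read from left to right, both reactions drawn here are of one class: each is a shift of a hydrogen from sulfur to silicon in the Lewis adduct of a silylene with a single thiol molecule, the second half of the insertion into the S-H bond, computed in the gas phase.

The 4-chlorophenyl member and the ethyl member share one reacting unit. Its sulfur, S1, has three bonds, to Si2, to H1 and to a carbon atom, and bears a formal positive charge. Its silicon, Si2, bears a formal negative charge and holds two hydrogens besides its bond to S1. In both reactions one bond forms and one breaks: Si2-H1 forms and S1-H1 breaks, with H1 passing from sulfur to silicon. Si2 is bonded to S1 on both sides of the arrow. The carbon atom on S1 carries no label, holds one hydrogen in both members and takes part in no drawn bond change. The one change between the members lies on this carbon, whose two remaining bonds go to the varied groups: two 4-chlorophenyl rings in the 4-chlorophenyl member, each with its chlorine on the ring position opposite the point of attachment, and two ethyl groups in the ethyl member. These groups stand on an atom next to S1, and on neither atom of a bond that forms or breaks. Both products are neutral, with no formal charge on S1 or Si2: S1 holds two bonds, to Si2 and to the carbon, and Si2 holds three hydrogens, the former H1 among them.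

The zero of both barriers is the reactant at its lowest located minimum; the barriers are given in electronic energy, in the gas phase; which barrier is the lower is said only for gaps over 1.0 kcal/mol; one set of geometries, from B3LYP-D3(BJ)/def2-SVP, serves both levels. The barriers at B3LYP-D3(BJ)/def2-SVP are 14.8 kcal/mol for the 4-chlorophenyl member and 16.3 kcal/mol for the ethyl member, a gap of 1.5 kcal/mol with the 4-chlorophenyl member as the lower. The 4-chlorophenyl member's barrier stands at 17.9 kcal/mol and the ethyl member's at 20.0 kcal/mol at ωB97M-V/def2-TZVP: the two lie 2.1 kcal/mol apart, and the 4-chlorophenyl member has the lower barrier. From B3LYP-D3(BJ)/def2-SVP to ωB97M-V/def2-TZVP the 4-chlorophenyl member's barrier moves by +3.1 kcal/mol and the ethyl member's by +3.7 kcal/mol; the gap between the two, counted as the ethyl member's barrier less the 4-chlorophenyl member's, changes from +1.5 kcal/mol to +2.1 kcal/mol, by 0.6 kcal/mol. Taking the counted pairs of the class together, 123 pairs of 117 reactions, a single barrier moves by a median of 3.8 kcal/mol, the gap of a pair by a median of 0.5 kcal/mol, signs left aside; eight of ten gaps stay within 0.9 kcal/mol; where the gap is called at B3LYP-D3(BJ)/def2-SVP, in 50 pairs, the order holds at ωB97M-V/def2-TZVP in 42, turns in none and is too close to call in 8; this pair is among those counted. Turning to a further pair of the class, the gap at B3LYP-D3(BJ)/def2-SVP stands for the gap at ωB97M-V/def2-TZVP, give or take 0.9 kcal/mol in eight cases of ten; a single barrier is another matter: its median move, 3.8 kcal/mol, is at least twice the gap's, 0.5 kcal/mol; these numbers are on the change of level alone, not on how true either level is. Here the gap moves by 0.6 kcal/mol, which is within the allowance of 0.9 kcal/mol; the pair's order holds: the 4-chlorophenyl member has the lower barrier at B3LYP-D3(BJ)/def2-SVP and at ωB97M-V/def2-TZVP.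

How often such an estimate holds was counted on some computed cases of the class; for further cases it may hold less often.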